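Let us put on the board what the forecaster could see, and what not. It could see the two drawn structures, the list of bonds that change, the method and the medium. It saw none of the calculated numbers.

The reactant is `C[O:1][C@H:9](N)/[C:8](C)=[CH:7]/O` and the product is `C[O:1][C@@H:7](O)/[C:8](C)=[CH:9]/N`. In the reactant the methoxy oxygen O1 sits on C9, which also carries the amino group, and C7 carries the hydroxyl group. In the product O1 sits on C7, beside the hydroxyl group, and C9 keeps its nitrogen. Between the two pictures C9-O1 breaks and C7-O1 forms. C8, with its methyl group, stands between the two carbons, so the reacting atoms O1, C9, C8 and C7 make a ring of four.

Now the reasoning from the structures alone. The forecaster reasoned that a shift of an alkoxy group over three carbons should be costly in itself. It reasoned that the amino group could feed electron density into C9 while the carbon-oxygen bond stretches, and that the hydroxyl group could do the same from the C7 side. The forecaster pictured a methoxide-like oxygen in tight contact with an allyl cation supported at both termini. It reasoned that separating charge in a neutral molecule without a solvent should cost energy, so the barrier was expected to lie below that of an unassisted shift but above a mere internal rotation. Both partial bonds to O1 were expected to be long. The forecaster thought that nitrogen would support positive charge at C9 better than oxygen would at C7, so the new bond was expected to be the longer of the two. The forecaster judged the two sides to be alike in energy, so the transition state should be central.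

We turn to the calculation, and geometry comes before energy. At the saddle point we find lengths of 2.35 Å for C9-O1 and 2.32 Å for C7-O1 at the transition state. For the electronic side we need a convention: the bond orders are of Wiberg's kind, in the IAO basis and the charges are IAO charges, at B3LYP-D3(BJ)/def2-SVP on the data set's geometries. The oxygen keeps a bond order of 0.23 for C9-O1 at the transition state and a bond order of 0.24 for C7-O1. The carbon frame shows a bond order of 1.34 for C8-C9 and a bond order of 1.41 for C7-C8. On how far each bond to oxygen has come: C9-O1 stands at 77% of its change in bond order, and C7-O1 stands at 25% of its change in bond order. The charges give a charge of -0.68 e on O1, with a charge of 0.10 e on C9 and a charge of 0.19 e on C7.

How high does this saddle point stand? A word on bookkeeping: what follows is electronic energy at B3LYP-D3/TZVP in the gas phase wherever nothing else is named, with each barrier counted from the reactant as the data set optimised it on its own. The RGD1 data set gives the energies, at B3LYP-D3/TZVP; ours, on the set's geometries, are the bond orders and charges, at B3LYP-D3(BJ)/def2-SVP; the set assigned the saddle point to this reaction with a trained classifier, and it reports no path followed from it at a DFT level. The data set lists this step in the opposite direction: the side told here as the reactant is the one that it lists as the product, and the barrier told here is counted from the data set's own energies of the saddle point and of that side. The calculation gives a barrier in electronic energy at B3LYP-D3/TZVP in the gas phase (above the reactant as the data set optimised it on its own) that comes to 40.0 kcal/mol. For the balance of the two sides it gives a reaction energy in electronic energy at B3LYP-D3/TZVP in the gas phase (between the molecules of the two sides, each as the data set optimised it on its own) that comes to -5.0 kcal/mol. At this level the product lies lower than the forecaster expected in judging the two sides alike in energy. The way back then has a reverse barrier of 45.0 kcal/mol in electronic energy at B3LYP-D3/TZVP in the gas phase (above the product as the data set optimised it on its own).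

Now we go through the items one by one. On the barrier: the blind forecast of 32.0 kcal/mol for the barrier in electronic energy at B3LYP-D3/TZVP in the gas phase (above the reactant as the data set optimised it on its own) lies 8.0 kcal/mol under the calculated value. On the breaking bond: the blind forecast of 2.00 Å for C9-O1 at the transition state is 0.35 Å shorter than the calculated value. On the forming bond: the forecast of 2.10 Å for C7-O1 is 0.22 Å shorter than the calculated value. On the position of the saddle point: the blind forecast that the transition state would be central holds: the saddle point is central.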